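Along the path of `Cn1cc[n:4]c1.C1CC[CH:6]([Cl:1])CC1>>Cn1cc[n+:4]([CH:6]2CCCCC2)c1.[Cl-:1]`, how do the bonds change, where does the transition state lie and how high is the barrier?

In `Cn1cc[n:4]c1`, N4 belongs to a five-membered ring; it carries no methyl group and has a ring carbon on either side, and the methyl group stands on the other ring nitrogen. In `[Cl:1][CH:6]1CCCCC1`, C6 belongs to a six-membered ring; it carries Cl1 and one hydrogen and has a ring methylene on either side. N4-C6 forms and C6-Cl1 breaks. As drawn, N4 ends up with the formal positive charge and Cl1 leaves as the chloride ion. As drawn, from left to right, this step is a Menshutkin-type alkylation of an azine or azole at nitrogen by an alkyl halide.

From these structures one would expect a single bimolecular displacement at C6. The forecaster judged this secondary ring carbon to be a sluggish site for backside attack. It reasoned that a moderately nucleophilic neutral nitrogen and a middling leaving group would make the step demanding. The forecaster assumed that the polar continuum would ease the emerging ions and keep the barrier from being prohibitive. The forecaster reasoned that C6 would have to flatten and shed chloride before N4 could close in, so the carbon-chlorine bond should be lost slightly ahead of nitrogen-carbon formation. The forecaster argued that the separated ions would be less stable than the neutral reactants in electronic energy, so the transition state should stand past the midpoint and be late. With one transition state and no hidden intermediate, the path was expected to run in one stage.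

In the calculation, here the level is B3LYP-D3(BJ)/ma-def2-SVP (with p functions on hydrogen) in a conductor-like polarizable continuum model of acetonitrile, energies are told in electronic energy and a barrier is measured from the complex of the two partners, save where something else is named; the geometries were optimised in that medium too. By bond order is meant the Wiberg bond order in the IAO basis, by charge the IAO charge. For the pair N4-C6 and C6-Cl1, the point at 3% of the stretch of the path in which the bonds change has an electronic energy at B3LYP-D3(BJ)/ma-def2-SVP (with p functions on hydrogen) in a conductor-like polarizable continuum model of acetonitrile of 6.9 kcal/mol above the complex of the two partners, with 2.79 Å for N4-C6 (bond order 0.02), 2.03 Å for C6-Cl1 (0.79).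

Where does the transition state lie? The transition state comes at 43% of the stretch of the path in which the bonds change. For N4-C6 and C6-Cl1 once more, the point at 43% of the stretch of the path in which the bonds change has an electronic energy at B3LYP-D3(BJ)/ma-def2-SVP (with p functions on hydrogen) in a conductor-like polarizable continuum model of acetonitrile of 18.1 kcal/mol above the complex of the two partners, with 2.35 Å for N4-C6 (bond order 0.23), 2.59 Å for C6-Cl1 (0.31). The path goes on beyond the point at 43% of that stretch: the energy there is still 47.0 kcal/mol above the minimum at the product end of the path. The calculation adds a reaction energy of -28.9 kcal/mol at B3LYP-D3(BJ)/ma-def2-SVP (with p functions on hydrogen) in a conductor-like polarizable continuum model of acetonitrile, in electronic energy, between the minima at the two ends of the path. At this level and between these minima, the blind forecast that the ions would be less stable than the neutral reactants does not hold.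

Do the bonds change together or one after the other? The blind forecast that C6-Cl1 would change before N4-C6 along the path holds: along the path N4-C6 lags behind C6-Cl1. C6-Cl1 reaches half of its change at 32% of the stretch of the path in which the bonds change, and N4-C6 reaches half of its change at 62% of that stretch. At the transition state, C6-Cl1 is further along than N4-C6. On the position of the transition state, the blind forecast that the transition state would be late does not hold: at the transition state the two forming and breaking bonds stand, on average, at 45% of their change in bond order; under 40% counts as early and over 60% as late, so it is central; the per cent of the stretch measures something else, the place on the way. The blind forecast that the path would run in one stage holds: the path has a single stage.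

How high is the barrier? The calculation gives a 25.7 kcal/mol barrier at ωB97M-V/def2-TZVP//B3LYP-D3(BJ)/ma-def2-SVP (with p functions on hydrogen) in a conductor-like polarizable continuum model of acetonitrile, in electronic energy, above the complex of the two partners. Beside it stands an 18.1 kcal/mol barrier at B3LYP-D3(BJ)/ma-def2-SVP (with p functions on hydrogen) in a conductor-like polarizable continuum model of acetonitrile, in electronic energy, above the complex of the two partners. The blind forecast of 27.0 kcal/mol for the barrier in electronic energy above the complex of the two partners at B3LYP-D3(BJ)/ma-def2-SVP (with p functions on hydrogen) in a conductor-like polarizable continuum model of acetonitrile lies 8.9 kcal/mol over the calculated value. B3LYP-D3(BJ)/ma-def2-SVP puts this step's reaction energy too low: on the same geometries ωB97M-V/def2-TZVP gives -21.1 kcal/mol.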